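In `C=CC[N+:8](=[CH2:6])[O-:9].CO[C:2](C)=[CH2:5]>>C=CC[N:8]1[CH2:6][CH2:5][C@@:2](C)(OC)[O:9]1` the bonds to be made are C6-C5 and O9-C2, and C6-N8 and C5-C2 each drop to a single bond. The step drawn here, read from left to right, is a 1,3-dipolar cycloaddition of a nitrone to an alkene. The nitrone is `C=CC[N+:8](=[CH2:6])[O-:9]`. Its nitrogen, N8, carries a formal positive charge and three substituents: an allyl group, attached through its methylene carbon; the oxygen O9, which carries a formal negative charge; and the carbon C6, joined to N8 by a double bond. C6 bears two hydrogens. The alkene is `[CH2:5]=[C:2](C)OC`. Its double bond joins C5, a methylene end with two hydrogens, to C2, which bears a methyl group and a methoxy group. On the nitrone the reacting ends are C6 and O9, with N8 between them. C6 pairs with C5, so the two methylene carbons become neighbours. O9 pairs with C2, the alkene carbon that holds both substituents. The allyl group lies outside the bond changes as drawn, and its terminal carbon-carbon double bond stands in the reactant and in the product. The product is `C=CC[N:8]1[CH2:6][CH2:5][C@@:2](C)(OC)[O:9]1`, a neutral molecule with a new five-membered ring made up of N8, C6, C5, C2 and O9. N8 now bears the allyl group, C6 and O9, and has no formal charge. C2 now bears four different substituents, namely O9, C5, the methyl group and the methoxy group, and is a stereocentre, drawn with one configuration. Both barriers are electronic energies in the gas phase, counted from the separated molecules, on geometries from B3LYP-D3(BJ)/def2-SVP. Between B3LYP-D3(BJ)/def2-SVP and B3LYP-D3(BJ)/def2-TZVP this step's barrier moves by +5.7 kcal/mol: from 6.5 kcal/mol to 12.2 kcal/mol. Its class, 299 steps computed alike, has a median of +5.5 kcal/mol for that change, with eight of ten from +4.3 kcal/mol to +6.6 kcal/mol: this step lies inside that span. What to allow for on a next step of this class computed alike: 1.2 kcal/mol around the barrier at B3LYP-D3(BJ)/def2-SVP with the class's median added, as in eight of ten or more of these steps. Held against this step: the sum, 12.0 kcal/mol, lies 0.2 kcal/mol from the barrier at B3LYP-D3(BJ)/def2-TZVP, 12.2 kcal/mol: inside the allowance.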